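`CC(=O)[C:5]#[N+:7][O-:2].N#CC[N:4]=[CH2:6]`

Read off the structures, the groups at the reacting atoms are an acetyl group on C5 and a cyanomethyl group on N4, in the reaction `CC(=O)[C:5]#[N+:7][O-:2].N#CC[N:4]=[CH2:6]>>CC(=O)[C:5]1=[N:7][O:2][CH2:6][N:4]1CC#N`. As drawn, from left to right, this step is a 1,3-dipolar cycloaddition of a nitrile oxide to an imine.

What is each molecule on the left? In `CC(=O)[C:5]#[N+:7][O-:2]`, C5 is triple-bonded to N7. N7 bears a formal positive charge and is bonded to O2, which bears a formal negative charge. In `[CH2:6]=[N:4]CC#N`, N4 is double-bonded to C6, a methylene end with two hydrogens and no other group.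

What stands on the right? The two molecules have become one neutral molecule, `CC(=O)[C:5]1=[N:7][O:2][CH2:6][N:4]1CC#N`, with a five-membered ring that runs C5, N7, O2, C6, N4.

Which bonds are new? C5-N4 forms between the carbon with the acetyl group and the nitrogen with the cyanomethyl group. O2-C6 forms between the oxygen and the methylene end.

Which bonds are gone? No bond is lost outright, and the formal charges on N7 and O2 are gone. N4-C6 drops to a single bond. C5-N7, triple on the left, is drawn double in the ring.

Both levels are run on one set of geometries, from B3LYP-D3(BJ)/def2-SVP; electronic energies in the gas phase are used throughout; a reaction energy is the difference between the separate, relaxed molecules of the two sides. This step's reaction energy is -38.7 kcal/mol at B3LYP/def2-SVP and -45.4 kcal/mol at B3LYP-D3(BJ)/def2-SVP: the reaction energy shifts by -6.7 kcal/mol. Among the 74 steps counted for this class, the shift has its median at -7.3 kcal/mol; -8.3 kcal/mol to -5.7 kcal/mol holds eight of ten; among those counted, this step lies inside that span. For a further step of this class, the reaction energy at B3LYP-D3(BJ)/def2-SVP is estimated as the one at B3LYP/def2-SVP less 7.3 kcal/mol, give or take 1.6 kcal/mol, as far as that span reaches from the median; that margin is on the change of level alone. On this step: -38.7 kcal/mol less 7.3 kcal/mol gives -46.0 kcal/mol; at B3LYP-D3(BJ)/def2-SVP the calculation gives -45.4 kcal/mol; 0.6 kcal/mol apart, inside the margin.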